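Student: What happens to the atoms when this ring sulfide meets this bromide?

Tutor: Let us take it slowly and begin with what the drawing itself tells us: `C1CC[S:5]C1.C/C=C/[CH2:4][Br:8]>>C/C=C/[CH2:4][S+:5]1CCCC1.[Br-:8]`. The sulfide, `C1CC[S:5]C1`, is a five-membered ring of four carbons and one sulfur. S5 stands in that ring with a methylene group on either side of it, and it carries no charge. The bromide, `C/C=C/[CH2:4][Br:8]`, is an open chain of four carbons. C4 is a methylene carbon at one end of that chain: it bears Br8 on one side and, on the other, a carbon of the carbon-carbon double bond. The other carbon of that double bond bears a methyl group. On the right of the arrow, `C/C=C/[CH2:4][S+:5]1CCCC1` holds the same ring with the same chain on S5, which now has three bonds to carbon and a positive charge, and Br8 stands alone as the anion `[Br-]`.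

The step drawn here, read from left to right, is a bimolecular alkylation of a sulfide by an alkyl halide to a sulfonium salt.

Reading the two sides against each other, two bonds change: S5-C4 forms and C4-Br8 breaks. The ring and the double bond are drawn the same on both sides. C4 is the one carbon that both changing bonds share.

Two notes before we set out. By bond order is meant the Wiberg bond order in the IAO basis, by charge the IAO charge. As for the energies, what follows is electronic energy at B3LYP-D3(BJ)/ma-def2-SVP (with p functions on hydrogen) in a conductor-like polarizable continuum model of acetonitrile wherever nothing else is named, with each barrier counted from the complex of the two partners; the geometries were optimised in that medium too.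

Now keep your eye on S5, C4 and Br8. 26% into the stretch of the path in which the bonds change, the electronic energy at B3LYP-D3(BJ)/ma-def2-SVP (with p functions on hydrogen) in a conductor-like polarizable continuum model of acetonitrile stands at 5.8 kcal/mol above the complex of the two partners; S5-C4 is 2.96 Å long (bond order 0.11), C4-Br8 is 2.43 Å long (0.56).

Where does the transition state lie? The transition state comes at 43% of the stretch of the path in which the bonds change. For the climb to that point, the calculation finds a barrier in electronic energy above the complex of the two partners at B3LYP-D3(BJ)/ma-def2-SVP (with p functions on hydrogen) in a conductor-like polarizable continuum model of acetonitrile that comes to 6.8 kcal/mol. Beside it stands a barrier in electronic energy above the complex of the two partners at ωB97M-V/def2-TZVP//B3LYP-D3(BJ)/ma-def2-SVP (with p functions on hydrogen) in a conductor-like polarizable continuum model of acetonitrile that comes to 14.9 kcal/mol.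

Which bond at C4 has come further there? At the transition state, S5-C4 is less advanced than C4-Br8. Taking both bonds at once, how much of their change is done there? The two forming and breaking bonds have made 42% of their change in bond order at the transition state, on average: by that measure (under 40% early, over 60% late) it is central; where it lies on the way, in per cent of the stretch, is another measure.

Do S5-C4 and C4-Br8 change together or one after the other? Along the path C4-Br8 changes before S5-C4. And where is each of them half changed? C4-Br8 is half changed at 35% of the stretch of the path in which the bonds change. S5-C4 is half changed at 66% of that stretch. Along the path the bonds change in one stage.

Look once more at S5-C4 and C4-Br8. 74% into the stretch of the path in which the bonds change, the electronic energy at B3LYP-D3(BJ)/ma-def2-SVP (with p functions on hydrogen) in a conductor-like polarizable continuum model of acetonitrile stands at 3.3 kcal/mol above the complex of the two partners; S5-C4 is 2.35 Å long (bond order 0.56), C4-Br8 is 2.99 Å long (0.10). The point at 74% of that stretch is not the path's end: its energy stands 14.5 kcal/mol above the minimum at the product end of the path. For the step as a whole, the calculation finds a reaction energy of -11.2 kcal/mol in electronic energy between the minima at the two ends of the path at B3LYP-D3(BJ)/ma-def2-SVP (with p functions on hydrogen) in a conductor-like polarizable continuum model of acetonitrile.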